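How high is the barrier of the step drawn below, and how long are its two forming bonds at the saddle point? The step as drawn is `c1c(cccc1)C(O[C@@H]1c2ccccc2[C@H](N(CC#C)C[C:9]#[CH:3])C1)=O.[N+:1](=[N:7]c1ccc(cc1)OC)=[N-:6]>>c1(C(O[C@@H]2c3c(cccc3)[C@@H](C2)N(CC#C)C[c:9]2[n:7]([n:1][n:6][cH:3]2)-c2ccc(OC)cc2)=O)ccccc1`. In the substrate, one amine nitrogen carries two alkyne arms, and only the arm with C9 and C3 reacts. C9 is bonded to the methylene group of that arm, and C3 is the terminal carbon with its hydrogen. In the anisyl azide, N7 is bonded to the ring, N1 is the central nitrogen and N6 is the end nitrogen. Two bonds form, C3-N6 and C9-N7, and the other alkyne arm is drawn unchanged in the product. Read left to right, the step is a cycloaddition of an azide to a terminal alkyne that gives the 1,5-triazole.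

The forecaster had the drawings, the bonds that change, the method and what was asked, and no number. The forecaster reasoned that the unactivated alkyne had no electron-withdrawing group to lower its acceptor orbital. The forecaster judged that the methoxy group made the azide only slightly richer in electrons. The forecaster concluded that neither partner would get much polar help. The forecaster expected the main cost to be the bending of the azide and the alkyne into the reacting shape. The forecaster thought the methylene on C9 would change little. The forecaster assumed an extra cost for the orientation that places the aryl group next to that methylene. The forecaster expected the asynchrony to favour the bond between the terminal carbon C3 and the end nitrogen N6. The forecaster reasoned that C9-N7 would stay the longer bond because it joined two substituted atoms. The forecaster pictured the aryl ring and the methylene pressing against each other there.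

Now the calculation. A neural network potential named OrbMol v2 yielded both geometries and energies. The potential aims to copy ωB97M-V/def2-TZVPD. Energies and geometries both include a correction from a small network taught on like steps at the potential's target DFT level. The zero is the partners' complex, with gas-phase electronic energy.

The calculation gives a 28.2 kcal/mol barrier. The blind forecast of 23.0 kcal/mol for the barrier lay 5.2 kcal/mol too low. The step as a whole has a reaction energy of -64.1 kcal/mol between the two end minima. Only one starting conformer and arrangement of the partners was followed.

Next come the bonds. In the optimised product, the two new bonds appear with a C3-N6 distance of 1.36 Å at the product end of the path and C9-N7 at 1.36 Å at the end of the path. GFN2-xTB gave charges and Wiberg bond orders. Among the bonds inherited from the reactants, the saddle point has C3-C9 with a bond order of 2.58 in the transition structure, N7-N1 with a bond order of 1.45 and N1-N6 with a bond order of 2.05. The two forming bonds appear in that structure with C3-N6 with a bond order of 0.30 and C9-N7 with a bond order of 0.22.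

In distance, the same structure shows a C3-N6 separation of 2.09 Å in the transition structure. The guess of 2.03 Å for C3-N6 came out 0.06 Å too short. The other new bond appears with a C9-N7 separation of 2.18 Å at the saddle point. The forecast of 2.26 Å for C9-N7 was 0.08 Å too long.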